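Start with what you can read off the drawing: `C[SiH:7](C)[O:4]/[CH:2]=[CH:5]\[CH:3]=[N:1]\C1OCCO1>>C[SiH:7](C)[N:1](C1OCCO1)/[CH:3]=[CH:5]\[CH:2]=[O:4]`. O4 carries the dimethylsilyl group, N1 carries the dioxolanyl ring, and the chain of C2, C5 and C3 links them. What has to change? N1-Si7 forms and O4-Si7 breaks. C3-C5 and C2-O4 rise to double bonds, and N1-C3 and C5-C2 drop to single bonds.

As drawn, from left to right, this step is a 1,5-shift of a silyl group from oxygen to nitrogen.

What should you expect from these structures? The forecaster reasoned that the cis C2-C5 double bond brought O4 and N1 close, so that Si7 could bridge them. It pictured a hypervalent silicon with both contacts partly made, and it assumed that no charge separation was needed. The forecaster inferred that this preorganized framework should ease the step.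

And the energy of the product? The forecaster weighed two opposing effects. It reasoned that the silicon-oxygen bond lost was stronger than the silicon-nitrogen bond gained, which should count against the product. The forecaster argued that a much stronger carbonyl replaced the imine double bond, and it thought the nitrogen lone pair would donate through the alkene into that carbonyl. The forecaster concluded that the product should be the more stable side.

So how high is the climb? Energies are given in electronic energy at ωB97M-V/def2-TZVP//B3LYP-D3(BJ)/def2-SVP in the gas phase, unless something else is named, and a barrier is counted from the reactant at its lowest located minimum. The calculation finds a barrier of 5.2 kcal/mol in electronic energy above the reactant at its lowest located minimum at ωB97M-V/def2-TZVP//B3LYP-D3(BJ)/def2-SVP in the gas phase. The blind forecast of 22.0 kcal/mol for the barrier in electronic energy above the reactant at its lowest located minimum at ωB97M-V/def2-TZVP//B3LYP-D3(BJ)/def2-SVP in the gas phase came out 16.8 kcal/mol too high.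

From where else can you count? A second starting point is open to you, and from it you get a barrier of 5.2 kcal/mol in electronic energy above the minimum at the reactant end of the path at ωB97M-V/def2-TZVP//B3LYP-D3(BJ)/def2-SVP in the gas phase.

Now vary the method. Keeping the structures of the saddle point and of the minima on both sides as B3LYP-D3(BJ)/def2-SVP gave them, the barrier in electronic energy above the reactant at its lowest located minimum in the gas phase is 5.1 kcal/mol at B3LYP-D3(BJ)/def2-SVP, 4.8 kcal/mol at B3LYP-D3(BJ)/6-31G(d), 6.3 kcal/mol at ωB97X-D/6-311+G(d,p), 6.4 kcal/mol at ωB97X-D/def2-TZVP and 5.2 kcal/mol at ωB97M-V/def2-TZVP. Compare each with the level that made the geometries. Set against B3LYP-D3(BJ)/def2-SVP, B3LYP-D3(BJ)/6-31G(d)//B3LYP-D3(BJ)/def2-SVP moves the barrier, counted from the reactant at its lowest located minimum, by 0.2 kcal/mol, which counts as about the same, both in electronic energy in the gas phase. Next, set against B3LYP-D3(BJ)/def2-SVP, ωB97X-D/6-311+G(d,p)//B3LYP-D3(BJ)/def2-SVP raises the barrier, counted from the reactant at its lowest located minimum, by 1.3 kcal/mol, both in electronic energy in the gas phase. The remaining comparison is this one: set against B3LYP-D3(BJ)/def2-SVP, ωB97X-D/def2-TZVP//B3LYP-D3(BJ)/def2-SVP raises the barrier, counted from the reactant at its lowest located minimum, by 1.3 kcal/mol, both in electronic energy in the gas phase.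

Last come the continuum models. Going from the gas phase to a conductor-like polarizable continuum model of acetonitrile at B3LYP-D3(BJ)/def2-SVP, in electronic energy, lowers the barrier, counted from the reactant at its lowest located minimum, by 1.2 kcal/mol. With the second model, going from the gas phase to the SMD (solvation model based on density) continuum model of acetonitrile at B3LYP-D3(BJ)/def2-SVP, in electronic energy, lowers the barrier, counted from the reactant at its lowest located minimum, by 1.3 kcal/mol. Turn to the other solvent: going from the gas phase to a conductor-like polarizable continuum model of toluene at B3LYP-D3(BJ)/def2-SVP, in electronic energy, moves the barrier, counted from the reactant at its lowest located minimum, by 0.6 kcal/mol, which counts as about the same. Its second model completes the set: going from the gas phase to the SMD (solvation model based on density) continuum model of toluene at B3LYP-D3(BJ)/def2-SVP, in electronic energy, moves the barrier, counted from the reactant at its lowest located minimum, by 0.5 kcal/mol, which counts as about the same.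

Where does the step lead? The step has a reaction energy in electronic energy between the separate, relaxed molecules of the two sides at ωB97M-V/def2-TZVP//B3LYP-D3(BJ)/def2-SVP in the gas phase that comes to -1.1 kcal/mol. The path has a reaction energy in electronic energy between the minima at the two ends of the path at ωB97M-V/def2-TZVP//B3LYP-D3(BJ)/def2-SVP in the gas phase that comes to -1.1 kcal/mol. It also has a reaction energy in electronic energy between the minima at the two ends of the path at B3LYP-D3(BJ)/def2-SVP in the gas phase that comes to -2.1 kcal/mol. The blind forecast of -4.0 kcal/mol for the reaction energy in electronic energy between the separate, relaxed molecules of the two sides at ωB97M-V/def2-TZVP//B3LYP-D3(BJ)/def2-SVP in the gas phase came out 2.9 kcal/mol too low.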